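Let us put the step on the board and begin with what the forecaster could see, and what not. It saw the drawn reaction, `O=[C:1]1[NH:8][CH2:9]CC[NH:7]1>>[H][H].[H]/[N:8]=[CH:9]/CC[N:7]=[C:1]=O`, and the list of bonds that change. It saw no length, no bond order and no energy from any calculation.

What anyone can read off the drawing is this. The reactant `O=[C:1]1[NH:8][CH2:9]CC[NH:7]1` is a six-membered ring with a carbonyl carbon, C1, between two nitrogen atoms, N7 and N8. C9 is the ring carbon next to N8. Three bonds break: C9-H9 breaks, N7-H7 breaks, and C1-N8 breaks, which opens the ring. One bond forms: H9-H7 forms. In the product `[H]/[N:8]=[CH:9]/CC[N:7]=[C:1]=O` the bond N8-C9 rises to a double bond, and C1-N7 rises to a double bond as well. The reacting atoms form a ring of six atoms at the transition state.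

Now the reasoning from the structures alone. The forecaster reasoned that two new double bonds would have to pay for two strong bonds to hydrogen and for a carbon-nitrogen bond that the neighbouring carbonyl group strengthens. It thought that the carbonyl oxygen and the lone pair on N8 would help somewhat, but that neither would make up for that cost. The forecaster judged that the loss of dihydrogen from a saturated framework should leave the products high above the reactant. It therefore expected a late transition state that should look like the products. In the forecaster's view the ring-opening bond would be long and largely severed there, and the bond from N7 to its hydrogen would be clearly stretched. The barrier was expected to be very large.

The saddle point and the energies at ωB97X-D3/def2-TZVP are those of the data set of Grambow, Pattanaik and Green: enthalpies in the gas phase, each side as the set optimised it, the molecules of a side together as one complex. The set checked that the motion of the imaginary mode fits the bonds that change and reports no path followed down from the saddle point. Bond orders (Wiberg, IAO basis) and IAO charges are ours, at B3LYP-D3(BJ)/def2-SVP on the set's geometries, as is any energy named at that level.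

We take the ring-opening bond to begin with. The optimised structures have C1-N8 at 1.37 Å in the reactant and C1-N8 at 1.49 Å at the transition state. On that length, the forecast of 2.05 Å for C1-N8 came out 0.56 Å too long. Next to it on the board we write the bond from nitrogen to hydrogen, with N7-H7 at 1.00 Å in the reactant and N7-H7 at 1.56 Å at the transition state. The forecast of 1.35 Å for N7-H7 came out 0.21 Å too short. The two hydrogen atoms themselves show H9-H7 at 0.87 Å, beside H9-H7 at 0.75 Å in the products' complex.

How far has each bond come at the saddle point? In shares of bond order, C1-N8 has made 23% of its change in bond order at the transition state, and N7-H7 has made 69% of its change in bond order. For the other two, C9-H9 has made 75% of its change in bond order, and H9-H7 has made 62% of its change in bond order. We add one line underneath: on average the four forming and breaking bonds stand at 57% of their change in bond order. As to where that puts the saddle point between the two sides, the blind forecast that the transition state would be late does not hold: the saddle point is central.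

The energies go in the last corner of the board. Between the two sides the calculation finds a reaction energy of 45.2 kcal/mol. For the way back we note a reverse barrier of 46.0 kcal/mol above the products' complex. In the forward direction the saddle point stands at a barrier of 91.2 kcal/mol above the reactant. Against this number, the blind forecast of 88.0 kcal/mol for the barrier came out 3.2 kcal/mol too low.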